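On the left of `FC(F)(F)c1ccc(/[CH:1]=[CH:4]/[CH2:9][SiH3:7])cc1>>FC(F)(F)c1ccc([C@@H:1]([CH:4]=[CH2:9])[SiH3:7])cc1`, C1 bears one hydrogen and a benzene ring, and that ring carries a trifluoromethyl group at the position para to C1. C1 is doubly bonded to C4, which bears one hydrogen and is singly bonded to C9. The double bond is drawn trans, with the benzene ring on C1 and C9 on C4 at opposite sides. C9 is a methylene carbon with two hydrogens, and its remaining bond goes to Si7, a silicon atom that also bears three hydrogens. Two carbons, C9 and C4, stand between Si7 and C1. The step drawn here, read from left to right, is a 1,3-silyl shift of an allylsilane. One bond forms and one breaks: Si7-C1 forms and Si7-C9 breaks. Between these two ends, C4-C1 drops to a single bond and C9-C4 rises to a double bond. No other bond changes: the three hydrogens on Si7, the hydrogens on the three carbons, the benzene ring and the trifluoromethyl group are the same on both sides. In the product `[CH2:9]=[CH:4][C@@H:1]([SiH3:7])c1ccc(C(F)(F)F)cc1`, C1 bears four different groups: hydrogen, the substituted benzene ring, the silyl group of Si7 and the vinyl group made up of C4 and C9. C1 is a stereocentre, drawn in one configuration, and the reactant has none. The new double bond ends in a methylene end at C9, which bears two hydrogens, so it has no cis or trans form. Counted from the reactant at its lowest located minimum: electronic energies, gas phase, geometries from B3LYP-D3(BJ)/def2-SVP throughout. At B3LYP/def2-SVP this step's barrier is 49.7 kcal/mol, at B3LYP-D3(BJ)/def2-SVP 47.5 kcal/mol: a move by -2.2 kcal/mol. For that change the class's median is -1.6 kcal/mol over 138 steps computed alike; eight of ten lie between -2.6 kcal/mol and -0.4 kcal/mol; this step lies inside that span. Add the class's median to a barrier at B3LYP/def2-SVP: in eight of ten or more of these steps the sum lay within 1.2 kcal/mol of the barrier at B3LYP-D3(BJ)/def2-SVP; on a next step of the class allow for as much. On this step itself 49.7 kcal/mol with the median added gives 48.1 kcal/mol, 0.6 kcal/mol from the 47.5 kcal/mol at B3LYP-D3(BJ)/def2-SVP: within that allowance; with nothing added the two barriers lie 2.2 kcal/mol apart; this step is itself among the 138 steps counted.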